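I start with what is drawn. `F[C:4]F.C[C:8](C(F)(F)F)=[CH2:3]>>C[C@@:8]1(C(F)(F)F)[C:4](F)(F)[CH2:3]1` On one side stands C4, a carbon with two fluorines and nothing else on it. On the other stands an alkene. C3 is its bare methylene end. C8 carries a methyl group and a trifluoromethyl group. The second reaction is the same in every other way, with a chloro group on C8 in place of the trifluoromethyl group: `F[C:4]F.C[C:8](Cl)=[CH2:3]>>C[C@@:8]1(Cl)[C:4](F)(F)[CH2:3]1` The product in each case holds a three-membered ring. C4-C3 forms. C4-C8 forms. C3-C8 drops to a single bond.

So where is the change? It sits directly on C8, an atom that gains a bond. I write down what is open. How high is each barrier? How far has each new bond come at the transition state? How evenly do the two new bonds change? Where does each step end?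

I take the barrier now. What follows is electronic energy at ωB97M-V/def2-TZVP on geometries from B3LYP-D3(BJ)/def2-SVP in the gas phase wherever nothing else is named, with each barrier counted from the separated molecules. I compare the two groups on C8. In the calculation, going from the chloro member to the trifluoromethyl member raises the barrier in electronic energy above the separated molecules at ωB97M-V/def2-TZVP//B3LYP-D3(BJ)/def2-SVP in the gas phase by 2.7 kcal/mol, from 7.8 kcal/mol to 10.5 kcal/mol.

Next I look at the two transition states. The bond orders are of Wiberg's kind, in the IAO basis, at B3LYP-D3(BJ)/def2-SVP. The group sits on C8. The bond to ask about now is C4-C8, the new bond at that very carbon. In the computed structures, C4-C8 stands at 29% of its change in bond order at the transition state of the chloro member. For the other group, C4-C8 stands at 34% of its change in bond order at the transition state of the trifluoromethyl member.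

I move on to C4-C3, the new bond at the methylene end. The changed group stands one atom away from C3. How far has this bond come in each member, and what of the two new bonds on average? The two members are about the same in the mean share of their change in bond order that the two forming bonds have made and the share of its change in bond order that C4-C3 has made, all at the transition state.

I have the bonds one at a time. Now I ask how evenly they change. The synchronicity at the transition state of the trifluoromethyl member, 0.86, is larger than that at the transition state of the chloro member, 0.80.

Where on the path does each saddle point stand? The transition state is early in both members.

I turn to the end of the step, with the ring closed. For the computed products, the reaction energy in electronic energy between the separate, relaxed molecules of the two sides at ωB97M-V/def2-TZVP//B3LYP-D3(BJ)/def2-SVP in the gas phase for the chloro member, -46.0 kcal/mol, is higher than that for the trifluoromethyl member, -48.8 kcal/mol.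

One thing remains, the barrier from the method that made the geometries. I set it beside the first pair and leave the two to stand. Computed once more, the barrier in electronic energy above the separated molecules at B3LYP-D3(BJ)/def2-SVP in the gas phase for the chloro member, 0.1 kcal/mol, is lower than that for the trifluoromethyl member, 1.9 kcal/mol.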